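Let me read the drawing before anything else. The molecule is `C[C@:4]1([CH:8]=O)[CH:9]=[CH:3][CH:6]=[C:1]1C1CC1`. The ring in it has five carbons. C4 is the saturated ring carbon, and it carries a methyl group and a formyl group, whose carbon is C8. C4 has two ring neighbours. C9 bears a hydrogen. C1 bears the cyclopropyl group. The ring holds two double bonds, C9-C3 and C6-C1, with C3-C6 between them. The formyl group is the part that moves, and I can see two places for it to land.

I take the fork now. One way is `C[C@:4]1([CH:8]=O)[CH:9]=[CH:3][CH:6]=[C:1]1C1CC1>>C[C:4]1=[C:1](C2CC2)[CH:6]=[CH:3][C@@H:9]1[CH:8]=O`. I call it the shift away from the group. C8-C9 forms and C8-C4 breaks. C4-C1 rises to a double bond and C3-C6 rises to a double bond, while C9-C3 and C6-C1 drop to single bonds. C9 ends with a hydrogen and the formyl group, and the cyclopropyl group stays on a double-bond carbon.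

The other way is `C[C@@:4]1([CH:8]=O)[CH:9]=[CH:3][CH:6]=[C:1]1C1CC1>>C[C:4]1=[CH:9][CH:3]=[CH:6][C@:1]1(C1CC1)[CH:8]=O`. I call it the shift onto the substituted carbon. Its reactant is drawn as the mirror image of the one in the first path, but either enantiomer can take either path. C8-C1 forms and the same C8-C4 breaks. C4-C9 rises to a double bond and C6-C3 rises to a double bond, while C1-C6 and C3-C9 drop to single bonds. C1 ends with the cyclopropyl group and the formyl group on one carbon. The methyl group stays on C4 both ways.

From the structures one would expect the receiving carbon to matter most. The forecaster reasoned that C1 would have to become a quaternary centre. It thought that the incoming carbon would have to pass the cyclopropyl group. The forecaster argued that this group would lose its conjugation with the ring at a tetrahedral C1. It reasoned that C9 would offer only a hydrogen. The forecaster thought that the cyclopropyl group would stay conjugated with the remaining diene on that path. The forecaster expected that the shift away from the group would have the lower barrier.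

Unless something else is named, an energy here is an electronic energy at ωB97M-V/def2-TZVP on geometries from B3LYP-D3(BJ)/def2-SVP in the gas phase, and a barrier is counted from the reactant at its lowest located minimum. Now the barriers. The blind forecast that the shift away from the group path would have the lower barrier does not hold: the barrier in electronic energy above the reactant at its lowest located minimum at ωB97M-V/def2-TZVP//B3LYP-D3(BJ)/def2-SVP in the gas phase on the shift onto the substituted carbon path, 14.9 kcal/mol, and that on the shift away from the group path, 15.5 kcal/mol, are about the same.

I go to the saddle points next. The charges are IAO charges and the bond orders are of Wiberg's kind, in the IAO basis, at B3LYP-D3(BJ)/def2-SVP. I begin with the shift away from the group. Its transition state shows 1.83 Å for C8-C9 and 1.83 Å for C8-C4 at the transition state of the shift away from the group path. C8-C4 and C8-C9 are about equally far along at the transition state of the shift away from the group path. I also note C9 with a charge of -0.16 e at the transition state of the shift away from the group path.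

Now the shift onto the substituted carbon. Its transition state shows 1.88 Å for C8-C1 and 1.88 Å for C8-C4 at the transition state of the shift onto the substituted carbon path. Here I also note C1 with a charge of 0.00 e.

I set the two barriers against each other. The barrier in electronic energy above the reactant at its lowest located minimum at ωB97M-V/def2-TZVP//B3LYP-D3(BJ)/def2-SVP in the gas phase of the shift away from the group path and that of the shift onto the substituted carbon path lie 0.6 kcal/mol apart, which counts as about the same. The shift onto the substituted carbon path and the shift away from the group path lie too close to name a winner.

Where do the two saddle points stand along their paths? The transition state is central in both paths. For the bond that breaks on both paths, C8-C4 at the transition state of the shift away from the group path, 1.83 Å, is shorter than that bond at the transition state of the shift onto the substituted carbon path, 1.88 Å. I check the migrating carbon and the carbon it leaves. The two paths are about the same in the charge on C8 and the charge on C4, all at the transition state.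

The two products come next. The reaction energy in electronic energy between the separate, relaxed molecules of the two sides at ωB97M-V/def2-TZVP//B3LYP-D3(BJ)/def2-SVP in the gas phase on the shift away from the group path, -0.4 kcal/mol, is lower than that on the shift onto the substituted carbon path, 1.0 kcal/mol.

I take one last look at the barriers. The barrier in electronic energy above the reactant at its lowest located minimum at B3LYP-D3(BJ)/def2-SVP in the gas phase on the shift onto the substituted carbon path, 14.2 kcal/mol, and that on the shift away from the group path, 14.4 kcal/mol, are about the same.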